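Right, structures first. The first partner is `[CH2:8]=[O+:1][O-:4]`. It is three heavy atoms in a row: a methylene end C8, then O1 with a formal plus charge, then O4 with a formal minus charge. C8 carries two hydrogens and is bonded to O1. O4 is terminal. The second partner is `CC(C)C1([OH:7])CCCC1`. Here O7 bears H7, and O7 sits on a carbon of a five-membered ring. That same ring carbon also carries an isopropyl group, and it holds no hydrogen. On the right I have `CC(C)C1([O:7][CH2:8][O:1][OH:4])CCCC1`. I compare the two sides atom by atom. O7 is now joined to C8. The former H7 now sits on O4. O1 still links C8 to O4, and the formal charges are gone. So C8-O7 forms, O4-H7 forms and O7-H7 breaks: two bonds form, one breaks. C8-O1 drops to a single bond. That is what the drawing gives me.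

The step drawn here, read from left to right, is an addition of the O-H bond of a single water or alcohol molecule across a carbonyl oxide, computed in the gas phase.

Now I walk the path. The bond orders are of Wiberg's kind, in the IAO basis. Energies are given in electronic energy at B3LYP-D3(BJ)/def2-SVP in the gas phase and a barrier is counted from the complex of the two partners, unless something else is named. I look at C8, O7, O4 and H7: the point at 25% of the stretch of the path in which the bonds change has an electronic energy at B3LYP-D3(BJ)/def2-SVP in the gas phase of 4.7 kcal/mol above the complex of the two partners, with 2.07 Å for C8-O7 (bond order 0.28), 1.65 Å for O4-H7 (0.18), 1.02 Å for O7-H7 (0.70).

Where does the transition state lie? 31% of the stretch of the path in which the bonds change lies before the transition state. Judged by how far the bond changes have come at the transition state, 20% on average (under 40% early, over 60% late), the transition state is early; the per cent of the stretch says where it lies on the way, which is another measure. How high is the barrier? My path has a barrier of 4.8 kcal/mol above the complex of the two partners, in electronic energy at B3LYP-D3(BJ)/def2-SVP in the gas phase. Beside it stands a barrier of 3.6 kcal/mol above the complex of the two partners, in electronic energy at ωB97M-V/def2-TZVP//B3LYP-D3(BJ)/def2-SVP in the gas phase.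

Which of the two new bonds has come further at the transition state? C8-O7 is further along than O4-H7 at the transition state. And how does the breaking bond compare with C8-O7 there? At the transition state, O7-H7 is less advanced than C8-O7. Where do the two bonds at H7 stand against each other at that same place? At the transition state, O4-H7 and O7-H7 are about equally far along.

Do O4-H7 and O7-H7 change together or one after the other? Along the path O4-H7 and O7-H7 change together. The path has a single stage. When does each drawn bond reach the middle of its change? C8-O7 has made half of its change by 45% of the stretch of the path in which the bonds change, O4-H7 has made half of its change by 49% of that stretch, and O7-H7 has made half of its change by 50% of that stretch.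

I look at O7, C8, O4 and H7 once more: the point at 96% of the stretch of the path in which the bonds change has an electronic energy at B3LYP-D3(BJ)/def2-SVP in the gas phase of 31.9 kcal/mol below the complex of the two partners, with 1.42 Å for C8-O7 (bond order 0.96), 0.98 Å for O4-H7 (0.79), 1.79 Å for O7-H7 (0.08).

The path goes on beyond the point at 96% of that stretch: the energy there is still 5.5 kcal/mol above the minimum at the product end of the path. The calculation gives a reaction energy that comes to -37.4 kcal/mol between the minima at the two ends of the path, in electronic energy at B3LYP-D3(BJ)/def2-SVP in the gas phase.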